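Bonds to make and break, with the labels of `COC[C:4]1=[CH:3][C@@H:6](C)[O:9]1>>COC[C:4](/[CH:3]=[CH:6]/C)=[O:9]`: O9-C6 breaks, O9-C4 rises to a double bond, C3-C6 rises to a double bond, and C4-C3 drops to a single bond. The step drawn here, read from left to right, is a four-electron ring opening of a 2H-oxete.

Note for later: no atom pair ends up bonded that was unbonded in the reactant, and all four listed bonds are the four bonds of the ring. The reactant is a single small molecule, and the ring is four-membered: O9, C4, C3 and C6, with the one double bond between C4 and C3. O9 is the ring's one heteroatom, bonded to C4 and to C6, which makes it an enol ether oxygen held in a ring. C4 carries a methoxymethyl group, attached through its methylene carbon. The ether oxygen of that group has no label and stands outside the list of changing bonds. C3 bears one hydrogen and no other group. C6 is the saturated ring carbon: it bears a methyl group and a hydrogen, its other two neighbours are O9 and C3, and it is a stereocentre, drawn with a defined configuration. No second molecule takes part, and no hydrogen changes place, so reactant and product are isomers.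

The product `C/[CH:6]=[CH:3]/[C:4](=[O:9])COC` is an open-chain ketone. In place of the ring it has a carbonyl group, C4 double-bonded to O9, with O9 now bonded to C4 alone, and a C3-C6 double bond, drawn trans, attached to C4 by a single bond. C6 now bears its methyl group and one hydrogen and is no longer a stereocentre.

Gas phase, electronic energies, barriers from the reactant at its lowest located minimum; the geometries come from B3LYP-D3(BJ)/def2-SVP. From M06-2X/def2-TZVP to ωB97M-V/def2-TZVP this step's barrier goes from 26.9 kcal/mol to 24.4 kcal/mol: by -2.5 kcal/mol. In its class, 206 steps computed alike, the same change comes to -2.7 kcal/mol in the median and to between -3.1 kcal/mol and -2.3 kcal/mol in eight of ten: this step lies inside that span. A next step of this class computed alike: its barrier at M06-2X/def2-TZVP plus the class's median, give or take 0.4 kcal/mol, is what to expect at ωB97M-V/def2-TZVP: it held in eight of ten or more of these steps. On this step itself 26.9 kcal/mol with the median added gives 24.2 kcal/mol, 0.2 kcal/mol from the 24.4 kcal/mol at ωB97M-V/def2-TZVP: within that allowance.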